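Exam question: trace the step `FC(F)(F)[C:5](=[NH:9])[O:1][CH2:2]/[CH:6]=[CH:8]/Cl>>FC(F)(F)[C:5]([NH:9][C@H:8](Cl)[CH:6]=[CH2:2])=[O:1]` along its path, bond by bond, from the reactant end to the product end.

At the transition state the reacting atoms form a ring of six atoms, a chair: N9, C5, O1, C2, C6 and C8, in that sequence around the ring. Going round it, the drawing of the reactant `[NH:9]=[C:5]([O:1][CH2:2]/[CH:6]=[CH:8]/Cl)C(F)(F)F` has a double bond between C5 and N9, single bonds from C5 to O1, from O1 to C2 and from C2 to C6, and a double bond between C6 and C8. N9 and C8 are unbonded there, and a bond between them closes the ring. Outside the ring, C5 carries the trifluoromethyl group, C8 carries the chlorine and N9 carries one hydrogen. The drawing of the product `[CH2:2]=[CH:6][C@@H:8](Cl)[NH:9][C:5](=[O:1])C(F)(F)F` has C8 bonded to N9, to chlorine and to C6; C5 carries a double bond to O1 and a single bond to N9; C2 and C6 are joined by a double bond; O1 and C2 are apart.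

Read off the two drawings, N9-C8 forms and O1-C2 breaks. C5-O1 rises to a double bond, and so does C2-C6. N9-C5 drops to a single bond, and so does C6-C8. The step drawn here, read from left to right, is a [3,3]-sigmatropic rearrangement of an allylic imidate to an amide (the Overman type).

Two matters are open: where the transition state lies, and whether the bonds change together or one after the other. In what comes, unless the sentence names something else, read every energy as electronic energy at B3LYP-D3(BJ)/def2-SVP in the gas phase and every barrier as measured from the minimum at the reactant end of the path. Bond orders come in as well: by bond order is meant the Wiberg bond order in the IAO basis.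

The bonds to look at along the path are N9-C8, which forms, and O1-C2, which breaks. 3% into the stretch of the path in which the bonds change, the electronic energy at B3LYP-D3(BJ)/def2-SVP in the gas phase stands at 20.0 kcal/mol above the minimum at the reactant end of the path; N9-C8 is 2.51 Å long (bond order 0.04), O1-C2 is 1.56 Å long (0.81).

Where does the transition state lie? 41% of the stretch of the path in which the bonds change lies before the transition state. The climb to it comes out as a barrier of 33.7 kcal/mol in electronic energy above the minimum at the reactant end of the path at B3LYP-D3(BJ)/def2-SVP in the gas phase. Beside that stands a barrier of 38.6 kcal/mol in electronic energy above the minimum at the reactant end of the path at ωB97M-V/def2-TZVP//B3LYP-D3(BJ)/def2-SVP in the gas phase.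

How far have the bond changes come at the transition state? Judged by how far the bond changes have come at the transition state, 46% on average (under 40% early, over 60% late), the transition state is central; the per cent of the stretch says where it lies on the way, which is another measure. Which of the two bonds has come further there? O1-C2 is further along than N9-C8 at the transition state.

Do N9-C8 and O1-C2 change together or one after the other? Along the path O1-C2 changes before N9-C8. O1-C2 has made half of its change by 33% of the stretch of the path in which the bonds change. N9-C8 has made half of its change by 57% of that stretch. The path runs in one stage.

Now N9-C8 and O1-C2 once more. 97% into the stretch of the path in which the bonds change, the electronic energy at B3LYP-D3(BJ)/def2-SVP in the gas phase stands at 7.0 kcal/mol above the minimum at the reactant end of the path; N9-C8 is 1.52 Å long (bond order 0.93), O1-C2 is 2.48 Å long (0.03). The point at 97% of that stretch is not the path's end: its energy stands 23.4 kcal/mol above the minimum at the product end of the path. The calculation gives a reaction energy that comes to -16.4 kcal/mol in electronic energy between the minima at the two ends of the path at B3LYP-D3(BJ)/def2-SVP in the gas phase.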